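`C[C:5]#[N+:9][O-:1].CC(=O)C1=CC(=O)[CH:4]=[CH:6]C1=O`

Two bonds have to be made: C5-C4 forms and O1-C6 forms. No bond breaks outright. The partners are the nitrile oxide `C[C:5]#[N+:9][O-:1]` and the acetyl-substituted quinone `CC(=O)C1=CC(=O)[CH:4]=[CH:6]C1=O`, and the labelled reaction is `C[C:5]#[N+:9][O-:1].CC(=O)C1=CC(=O)[CH:4]=[CH:6]C1=O>>CC(=O)C1=CC(=O)[C@@H:4]2[C:5](C)=[N:9][O:1][C@@H:6]2C1=O`. In the nitrile oxide, C5 carries a methyl group and is triply bonded to N9, which bears a formal positive charge; O1, attached to N9, bears the formal negative charge. In the quinone, C4 and C6 are the two hydrogen-bearing carbons of one ring double bond, each of them next to a ring carbonyl group. The other ring double bond carries the acetyl group and takes no part in the bond changes.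

The consequences for the remaining bonds can be read off the drawn structures. C5-N9 drops to a double bond, and C4-C6 drops to a single bond. The atoms C5, N9 and O1 of one partner and C4 and C6 of the other are joined at both ends, so a new ring closes. In the product `CC(=O)C1=CC(=O)[C@@H:4]2[C:5](C)=[N:9][O:1][C@@H:6]2C1=O` this ring has five members and shares the C4-C6 edge with the six-membered carbocycle, and C4 and C6 have become stereocentres, each still bearing its hydrogen. At the transition state the reacting atoms likewise form a ring of five atoms.

The drawing leaves several things open. Does the path pass through an intermediate, or does it run through without a stop? Where on the path does the transition state lie? How high is the barrier? How long are the two new bonds at given points of the path, and what are their bond orders there?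

Two conventions are needed for the answers. For the energies, unless something else is named, an energy here is an electronic energy at B3LYP-D3(BJ)/def2-SVP in the gas phase, and a barrier is counted from the complex of the two partners. For the bonding, bond orders are Wiberg bond orders in the IAO basis.

On the number of stops, the calculation finds that the path runs in one stage. The path can then be followed from the reactant end, with attention on the two gaps between the partners, carbon to carbon and oxygen to carbon. On the reactant side, at 26% of the stretch of the path in which the bonds change the electronic energy at B3LYP-D3(BJ)/def2-SVP in the gas phase is 12.7 kcal/mol above the complex of the two partners, with C5-C4 at 2.32 Å (bond order 0.17), O1-C6 at 2.35 Å (0.14).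

The next thing to locate is the top of the profile. In the calculation, the transition state lies at 40% of the stretch of the path in which the bonds change, and judged by how far the bond changes have come, the transition state is early. The height at this point is a barrier of 14.6 kcal/mol in electronic energy above the complex of the two partners at B3LYP-D3(BJ)/def2-SVP in the gas phase. A single-point energy on the same geometry yields a barrier of 16.5 kcal/mol in electronic energy above the complex of the two partners at ωB97M-V/def2-TZVP//B3LYP-D3(BJ)/def2-SVP in the gas phase.

Beyond the top, each new bond has a mark of its own on the path. For the carbon-carbon bond, C5-C4 is half changed at 50% of the stretch of the path in which the bonds change; for the oxygen-carbon bond, O1-C6 is half changed at 60% of that stretch.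

What remains is the product side, where the same two distances and the energy relative to the complex are the things to look at. On that side, at 77% of the stretch of the path in which the bonds change the electronic energy at B3LYP-D3(BJ)/def2-SVP in the gas phase is 2.6 kcal/mol below the complex of the two partners, with C5-C4 at 1.67 Å (bond order 0.83), O1-C6 at 1.90 Å (0.62).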